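Bonds to make and break in `C=[C:1](/[N:7]=[CH:6]/C)[CH:3]=O>>C=[C:1]1[N:7]([CH:3]=O)[CH:6]1C`: C1-C6 forms, C3-N7 forms, C1-C3 breaks, and C6-N7 drops to a single bond. The steps classed with this one are steps that start from one molecule, taken from a public data set and computed anew; they share one pattern of bonds with it: a carbon-carbon bond forms, a carbon-nitrogen bond forms, a carbon-carbon bond breaks and a carbon-nitrogen double bond becomes a single bond. Membership goes by the changing bonds and by which of them share an atom, not by what else the molecule bears; the largest member has 10 non-hydrogen atoms.

Now the molecule itself, for when I come back to this. The reactant is a single open-chain molecule with no ring anywhere. C1 is an alkene carbon: it carries a methylene end through its double bond, and its two other neighbours are the formyl carbon C3 and the imine nitrogen N7. C3 bears one hydrogen and a doubly bonded oxygen. N7 bears no hydrogen; it sits between C1 and C6, with its double bond to C6. C6 is the imine carbon, with one hydrogen and a methyl group. Note for later: the formyl group changes its point of attachment, from C1 to N7, and C6 takes its place on C1. At the saddle point the reacting atoms C1, C3, N7 and C6 form a ring of four atoms. The product contains a new three-membered ring of C1, N7 and C6, a methylene aziridine: the formyl group now sits on the ring nitrogen, which makes that end a formamide, and C1 carries the methylene end outside the ring.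

Counted from the minimum at the reactant end of the path: electronic energies, gas phase, geometries from B3LYP-D3(BJ)/def2-SVP throughout. 81.0 kcal/mol at M06-2X/def2-TZVP, 84.0 kcal/mol at ωB97M-V/def2-TZVP: this step's barrier moves by +3.0 kcal/mol between the two. Its class, 101 steps computed alike, has a median of +0.7 kcal/mol for that change, with eight of ten from -1.2 kcal/mol to +2.2 kcal/mol: this step lies over the upper end of that span. A median move of +0.7 kcal/mol is less than the scatter around it: the allowance counts for more than the median; for a next step computed alike expect the barrier at ωB97M-V/def2-TZVP within 1.9 kcal/mol of its barrier at M06-2X/def2-TZVP plus the class's median: it held in eight of ten or more of these steps. With nothing added this step's barrier at M06-2X/def2-TZVP lies 3.0 kcal/mol from the one at ωB97M-V/def2-TZVP; the class's median brings it to 81.7 kcal/mol, which is 2.3 kcal/mol off: outside the allowance. This step belongs to the 101 steps counted.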